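`CO[C:8]1=[C:1](c2ccccn2)[CH2:4][N:3]=[N:2][CH2:9]1>>CO[C:8]([C:1](c1ccccn1)=[CH2:4])=[CH2:9].[N:3]#[N:2]`

`CO[C:8]1=[C:1](C=O)[CH2:4][N:3]=[N:2][CH2:9]1>>CO[C:8]([C:1](C=O)=[CH2:4])=[CH2:9].[N:3]#[N:2]`

As drawn, from left to right, either reaction is a retro-Diels-Alder loss of dinitrogen from a 3,6-dihydropyridazine to a diene.

Same in both: the reactant is a six-membered ring holding two adjacent nitrogens joined by a double bond, a methylene carbon on each of them, and a carbon-carbon double bond across from the nitrogens. Going round the ring, the labels run C8, C1, C4, N3, N2, C9. A methoxy group sits on C8 in both the 2-pyridyl member and the formyl member. Two bonds break, C4-N3 and C9-N2, and no bond forms between atoms that were apart. The remaining changes are among atoms already joined: N2-N3 rises to a triple bond, C4-C1 and C8-C9 each rise to a double bond, and C1-C8 drops to a single bond. The one group that is changed stands on C1: a pyridine ring attached through the carbon next to its nitrogen in the 2-pyridyl member, an aldehyde group attached through its carbon in the formyl member. C1 keeps all three of its neighbours and is bonded directly to C4, one of the two carbons that lose a nitrogen. The products are dinitrogen, from N2 and N3, and an open-chain diene with C4 and C9 as its methylene ends; its inner carbons, C1 and C8, carry the changed group and the methoxy group.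

For either member a barrier is the height above the reactant at its lowest located minimum; two barriers that lie 1.0 kcal/mol or less apart count as too close to call; every barrier below is an electronic energy in the gas phase; the energies at both levels rest on the geometries optimised at B3LYP-D3(BJ)/def2-SVP. At B3LYP/def2-SVP one finds a barrier of 10.9 kcal/mol for the 2-pyridyl member and of 9.8 kcal/mol for the formyl member; between the two lies a gap of 1.1 kcal/mol, the formyl member being the lower. For the 2-pyridyl member the barrier at B3LYP-D3(BJ)/def2-SVP is 10.5 kcal/mol, for the formyl member it is 9.5 kcal/mol; the gap, 1.0 kcal/mol, is too close to call. From B3LYP/def2-SVP to B3LYP-D3(BJ)/def2-SVP the 2-pyridyl member's barrier moves by -0.4 kcal/mol and the formyl member's by -0.3 kcal/mol; the formyl member's barrier less the 2-pyridyl member's makes a gap of -1.1 kcal/mol before the change and of -1.0 kcal/mol after, a move of 0.1 kcal/mol. Over 315 counted pairs, made of 253 reactions of this class, barriers move by 0.4 kcal/mol in the median, gaps by 0.3 kcal/mol, each taken without its sign; in eight of ten pairs the gap moves by 0.8 kcal/mol at most; among the 159 pairs with a called gap at B3LYP/def2-SVP the order is the same at B3LYP-D3(BJ)/def2-SVP for 128, the other way round for 1 and too close to call for 30; this pair is among those counted. As for a further pair of this class, carry the gap over from B3LYP/def2-SVP to B3LYP-D3(BJ)/def2-SVP unchanged and allow 0.8 kcal/mol, which covers eight cases of ten; the barriers themselves move somewhat further: 0.4 kcal/mol in the median against 0.3 kcal/mol, less than twice as far; these numbers are on the change of level alone, not on how true either level is. For this pair the gap's move is 0.1 kcal/mol: within the 0.8 kcal/mol of eight in ten; the order of the two is called at B3LYP/def2-SVP and too close to call at B3LYP-D3(BJ)/def2-SVP.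

How often such an estimate holds was counted on some computed cases of the class; for further cases it may hold less often.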